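`CC[C@@H:6](C)[c:4]1[n:7][o:3][c:5](=O)[o:1]1>>CC[C@@H:6](C)[N:7]=[C:4]=[O:1].O=[C:5]=[O:3]`

`COC[C@@H:6](C)[c:4]1[n:7][o:3][c:5](=O)[o:1]1>>COC[C@@H:6](C)[N:7]=[C:4]=[O:1].O=[C:5]=[O:3]`

One class holds both reactions shown: taken from left to right as drawn, either one is a loss of carbon dioxide from a dioxazolone to an isocyanate (the Lossen type).

The ethyl member and the methoxymethyl member differ in one group on C6: an ethyl group in the first, a methoxymethyl group in the second. The left-hand side of each reaction holds one molecule, a five-membered ring of C4, N7, O3, C5 and O1, in which C5 carries an exocyclic oxygen and C4 carries C6. The right-hand side holds two molecules: the isocyanate, in which N7 stands between C6 and C4 and O1 ends the chain, and carbon dioxide, made up of C5, O3 and the exocyclic oxygen. Both members share the same bond changes. The C6-N7 bond is new on the right-hand side. Three bonds are gone: C6-C4, N7-O3 and C5-O1. C4-O1 rises to a double bond, and O3-C5 rises to a double bond. The changed group sits on C6, an atom whose bonds change, on both sides of each reaction: C6 is bonded to the ring atom C4 on the left-hand side and to N7 of the isocyanate on the right-hand side. One carbon separates the ether oxygen of the methoxymethyl group from C6.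

What is compared throughout is the reaction energy at B3LYP-D3(BJ)/def2-SVP in the gas phase; a reaction energy is, for both members, the difference between the separate, relaxed molecules of the two sides, left-hand side subtracted from right-hand side; the same structures, optimised at B3LYP-D3(BJ)/def2-SVP, are used for both kinds of energy, and the harmonic frequencies come from that level; lower means more negative or less positive, and a lower member is named only where the two differ by more than 1.0 kcal/mol; each free energy is that of ideal gases at 1 atm and 298.15 K; where one molecule becomes two, vibration is traded for the free motion of a further molecule, and the entropy so gained puts the reaction energy in free energy below the electronic one. In electronic energy, -40.4 kcal/mol is computed as the reaction energy of the ethyl member, -41.7 kcal/mol as that of the methoxymethyl member: the methoxymethyl member is lower in reaction energy by 1.3 kcal/mol. In free energy the ethyl member shows a reaction energy of -54.6 kcal/mol, the methoxymethyl member one of -55.2 kcal/mol; neither is named as the lower, since 0.6 kcal/mol is too close to call. The difference, the methoxymethyl member's reaction energy less the ethyl member's, is what a formal exchange would cost or give: the methoxymethyl member's reaction forwards together with the ethyl member's backwards. The ethyl member's reaction energy shifts by -14.2 kcal/mol between electronic energy and free energy; the methoxymethyl member's shifts by -13.5 kcal/mol: the difference goes from -1.3 kcal/mol to -0.6 kcal/mol, a change of 0.7 kcal/mol. The count for this class covers 269 pairs built from 190 reactions: a pair's difference changes by a median of 0.3 kcal/mol, against 14.1 kcal/mol for a reaction energy alone, both as sizes; in eight pairs out of ten the change is 0.6 kcal/mol or less; a lower member can be named in electronic energy in 104 pairs: in free energy the same member is lower in 93, the other in none, and the call is too close in 11; this pair was itself counted. On a further pair from this class, no correction is applied: the difference in electronic energy is taken over in free energy, and eight times out of ten that misses by 0.6 kcal/mol or less; in 93 of the 104 ranked pairs the lower member stays the same; for a single reaction energy the median shift is 14.1 kcal/mol, two times the difference's 0.3 kcal/mol or more; whether the harmonic treatment is right in itself, these counts do not say. Held against that rule, this pair's difference changes by 0.7 kcal/mol, outside the rule's 0.6 kcal/mol; the methoxymethyl member lies lower in electronic energy, while in free energy no lower member can be named.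

How often such an estimate holds was counted on some computed cases of the class; for further cases it may hold less often.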